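What happens to the bonds when this nitrogen compound with the acetyl group meets the trifluoromethyl alkyne, and how high is the barrier?

Let us start with the reaction as drawn: `CC(=O)[N-:9][N+:8](C)=[CH2:1].FC(F)(F)[C:6]#[CH:7]>>CC(=O)[N:9]1[N:8](C)[CH2:1][C:6](C(F)(F)F)=[CH:7]1`. Take the left-hand molecule. Its reacting part is a chain of three atoms: C1, N8 and N9. C1 is a methylene end, with two hydrogens and a double bond to N8. N8 bears a formal positive charge and a methyl group. N9 bears a formal negative charge and the acetyl group, joined through its carbonyl carbon. So the chain has C1 at one end and N9 at the other, and these are the two atoms that take up new partners. The second molecule is a terminal alkyne. C6 bears the trifluoromethyl group, C7 bears one hydrogen, and C6-C7 is a triple bond as drawn.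

Now walk round the right-hand side. The product has a ring of five atoms: N9, N8, C1, C6 and C7. C1 is bonded to C6 there, and C7 is bonded to N9. So C1-C6 forms and N9-C7 forms, in the same step. The methylene carbon is now joined to the carbon with the trifluoromethyl group, and the carbon with the hydrogen is joined to the nitrogen with the acetyl group. C1-N8 drops to a single bond. C6-C7 is a double bond in the product, the one double bond of the ring. The two nitrogens stay bonded to each other, N8 keeps its methyl group, N9 keeps its acetyl group, and the product as drawn bears no formal charges.

Each number in a solvent rests on single points at the gas-phase geometries, in electronic energy at B3LYP-D3(BJ)/def2-SVP, and is set against the gas phase; the barrier is counted from the complex of the two partners; up to 0.5 kcal/mol counts as about the same. For this step the calculation finds a barrier of 5.6 kcal/mol in the gas phase. For acetonitrile, the conductor-like model raises the barrier by 0.6 kcal/mol; SMD raises it by 0.5 kcal/mol: the second counts as about the same as in the gas phase. For toluene, the conductor-like model raises the barrier by 0.3 kcal/mol; SMD raises it by 0.2 kcal/mol: both count as about the same as in the gas phase. Between the two solvents in the conductor-like model the barrier differs by 0.3 kcal/mol, which counts as about the same. By charge is meant the IAO charge. The labelled atoms are C1, the methylene carbon; N8, the nitrogen with the methyl group; N9, the nitrogen with the acetyl group; C6, the alkyne carbon with the trifluoromethyl group; and C7, the alkyne carbon with the hydrogen; at them C1-C6 and N9-C7 form, C1-N8 drops to a single bond, and C6-C7 goes from a triple bond as drawn to a double bond. At the transition state the labelled atoms bear about as much charge, signs aside, as at the reactant end of the path. Take 100 steps computed alike whose labelled atoms bear about as much charge, signs aside, at the transition state: acetonitrile in the conductor-like model lowers the barrier in 48 of them, leaves it about the same in 35 and raises it in 17; this step is among the 17 with the higher barrier; in SMD acetonitrile leaves this step's barrier about the same.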